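`FC(F)(F)[C:8]#[N+:4][O-:5].COC(=O)[C:2](OC(C)=O)=[CH2:6]`

One molecule carries a trifluoromethyl group on C8, and C8 is drawn with a triple bond to N4. N4 bears the formal positive charge and is bonded to O5, which bears the formal negative charge. The other molecule has the double bond C2-C6. C6 is a methylene end with two hydrogens and no other group on it. C2 has no hydrogen: a methyl ester group and an acetoxy group both sit on it, so all the substituents of the alkene stand on one carbon.

The drawn reaction is `FC(F)(F)[C:8]#[N+:4][O-:5].COC(=O)[C:2](OC(C)=O)=[CH2:6]>>COC(=O)[C@@:2]1(OC(C)=O)[C:8](C(F)(F)F)=[N:4][O:5][CH2:6]1`.

Two bonds form, C8-C2 and O5-C6. A five-membered ring closes through C2, C8, N4, O5 and C6. C2-C6 drops to a single bond, and C8-N4 is drawn triple on the left and double on the right. Both formal charges are gone on the right. Next to C8 in the ring stand N4 and C2; next to O5 stand N4 and C6. The ester and acetoxy groups therefore stand on the ring atom beside the carbon with the trifluoromethyl group.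

As drawn, from left to right, this step is a 1,3-dipolar cycloaddition of a nitrile oxide to an alkene.

For what comes next, energies are given in electronic energy at B3LYP-D3(BJ)/def2-SVP in the gas phase, unless something else is named, and a barrier is counted from the complex of the two partners, and the bond orders are of Wiberg's kind, in the IAO basis. The atoms to watch are the two pairs that the new bonds join, C8 with C2 and O5 with C6. In the calculation, at 2% of the stretch of the path in which the bonds change the electronic energy at B3LYP-D3(BJ)/def2-SVP in the gas phase is 8.7 kcal/mol above the complex of the two partners, with C8-C2 at 2.59 Å (bond order 0.05), O5-C6 at 2.52 Å (0.06).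

With both ends of the path known as drawn, where between them does the transition state lie?

The transition state comes at 36% of the stretch of the path in which the bonds change. Judged by how far the bond changes have come at the transition state, 29% on average (under 40% early, over 60% late), the transition state is early; the per cent of the stretch says where it lies on the way, which is another measure. The path runs in one stage.

How high is that transition state? The climb comes out as a 15.9 kcal/mol barrier in electronic energy above the complex of the two partners at B3LYP-D3(BJ)/def2-SVP in the gas phase. Beside it stands an 18.1 kcal/mol barrier in electronic energy above the complex of the two partners at ωB97M-V/def2-TZVP//B3LYP-D3(BJ)/def2-SVP in the gas phase.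

How do C8-C2 and O5-C6 stand on the product side of the transition state? At 75% of the stretch of the path in which the bonds change the electronic energy at B3LYP-D3(BJ)/def2-SVP in the gas phase is 4.6 kcal/mol below the complex of the two partners, with C8-C2 at 1.83 Å (bond order 0.75), O5-C6 at 1.82 Å (0.72).

As computed, at 75% of that stretch the path is not yet at its end: the energy there lies 31.1 kcal/mol above the minimum at the product end of the path. The calculation gives a reaction energy of -35.7 kcal/mol in electronic energy between the minima at the two ends of the path at B3LYP-D3(BJ)/def2-SVP in the gas phase. This step's reaction energy is better taken from ωB97M-V/def2-TZVP, which on the same geometries gives -44.9 kcal/mol.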